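At the reactant end of the path stand two separate molecules, and the whole step as drawn is `C/[N+:4]([O-:9])=[CH:2]/C1CC1.CS(=O)(=O)[C:7]#[N:6]>>CS(=O)(=O)[C:7]1=[N:6][C@H:2](C2CC2)[N:4](C)[O:9]1`. The step drawn here, read from left to right, is a 1,3-dipolar cycloaddition of a nitrone to a nitrile.

In the nitrone, N4 carries a methyl group and a formal positive charge. O9 sits on N4 and carries a formal negative charge. C2 is joined to N4 by a double bond and bears one hydrogen and a cyclopropyl ring. In the nitrile, C7 is joined to N6 by a triple bond and bears the methylsulfonyl group. The three atoms C2, N4 and O9 form one unit, and the two atoms N6 and C7 form the other.

Reading across the arrow, C2-N6 forms and O9-C7 forms. These two new bonds close a five-membered ring of C2, N4, O9, C7 and N6. In that ring C2-N4 drops to a single bond and N6-C7 drops to a double bond. The methyl group stays on N4, the methylsulfonyl group stays on C7, and C2 now holds four different groups. What remains open is the path between the two ends.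

Two conventions come in here. Throughout, barriers are counted from the complex of the two partners; unless something else is named they are given in electronic energy, in the gas phase, at B3LYP-D3(BJ)/def2-SVP. Also, by bond order is meant the Wiberg bond order in the IAO basis. The atoms to watch are C2 and N6, which have to meet, and O9 and C7, which have to meet as well. How far apart do they stand on the climb, and where is the energy there? 27% into the stretch of the path in which the bonds change, the electronic energy at B3LYP-D3(BJ)/def2-SVP in the gas phase stands at 8.6 kcal/mol above the complex of the two partners; C2-N6 is 2.45 Å long (bond order 0.10), O9-C7 is 2.12 Å long (0.20).

Where on the stretch does the transition state lie? The transition state lies at 54% of the stretch of the path in which the bonds change. How far have the bond changes come at that point? Judged by how far the bond changes have come at the transition state, 40% on average (under 40% early, over 60% late), the transition state is central; the per cent of the stretch says where it lies on the way, which is another measure.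

How high does that transition state stand? The calculation gives a 15.1 kcal/mol barrier in electronic energy above the complex of the two partners at B3LYP-D3(BJ)/def2-SVP in the gas phase. Beside it stands a 15.2 kcal/mol barrier in electronic energy above the complex of the two partners at ωB97M-V/def2-TZVP//B3LYP-D3(BJ)/def2-SVP in the gas phase.

The path has a single stage. On the other side of the transition state, attention stays on the two new bonds, C2-N6 and O9-C7. How long are they near the close of the stretch, and where does the energy stand there? 97% into the stretch of the path in which the bonds change, the electronic energy at B3LYP-D3(BJ)/def2-SVP in the gas phase stands at 7.7 kcal/mol below the complex of the two partners; C2-N6 is 1.55 Å long (bond order 0.90), O9-C7 is 1.38 Å long (1.01).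

The point at 97% of that stretch is not the path's end: its energy stands 7.0 kcal/mol above the minimum at the product end of the path. The whole step comes to a -14.7 kcal/mol reaction energy in electronic energy between the minima at the two ends of the path at B3LYP-D3(BJ)/def2-SVP in the gas phase.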